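Draw the two reactants and look at what sits on the carbons that will join up. The shared partner, `N#C/[CH:4]=[CH:3]/Cl`, is a simple alkene with a chlorine on C3 and a cyano group on C4. The other reactant is a chain of four carbons with two double bonds. In the methyl member it is `C/[CH:6]=[CH:2]/[CH:1]=[CH2:7]`: C7 is a bare methylene end, and C6, at the opposite end of the chain, carries the methyl group.

The reaction is the same throughout, drawn here for that member: `C/[CH:6]=[CH:2]/[CH:1]=[CH2:7].N#C/[CH:4]=[CH:3]/Cl>>C[C@H:6]1[CH:2]=[CH:1][CH2:7][C@H:3](Cl)[C@H:4]1C#N`. Two bonds form, C7-C3 and C6-C4, and no bond breaks. In the same step C3-C4 drops to a single bond, C7-C1 and C2-C6 drop to single bonds, and C1-C2 rises to a double bond. At the transition state of every member the reacting atoms form a ring of six atoms.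

What changes from member to member is one group, the one on C6. It sits directly on a reacting atom: C6 bonds to C4, the carbon with the cyano group, while the bare end C7 bonds to C3, the carbon with the chlorine. The seven members fall into three groups by the atom joined to C6. Oxygen stands there in methoxy, `C=C/C=C/OC`, and in acetoxy, `C=C/C=C/OC(C)=O`. A halogen stands there in bromo, `C=C/C=C/Br`, and in fluoro, `C=C/C=C/F`. Carbon stands there in methyl, in 2-furyl, `C=C/C=C/c1ccco1`, and in trifluoromethyl, `C=C/C=C/C(F)(F)F`. The 2-furyl group brings a five-membered ring with one oxygen, joined through the carbon beside that oxygen.

How high is the climb for each member, and do the three groups show in it? One convention before any energy: the level is ωB97M-V/def2-TZVP//B3LYP-D3(BJ)/def2-SVP in the gas phase and the energies are given in electronic energy, unless something else is named; a barrier is counted from the separated molecules. Each member's transition state is the endo one; the exo paths are not compared here. Put methyl beside methoxy, and the barrier in electronic energy above the separated molecules at ωB97M-V/def2-TZVP//B3LYP-D3(BJ)/def2-SVP in the gas phase for the methyl member, 19.2 kcal/mol, and that for the methoxy member, 18.4 kcal/mol, are about the same. With the two halogens, the barrier in electronic energy above the separated molecules at ωB97M-V/def2-TZVP//B3LYP-D3(BJ)/def2-SVP in the gas phase for the bromo member, 20.3 kcal/mol, and that for the fluoro member, 20.2 kcal/mol, are about the same. Set acetoxy against 2-furyl, and the barrier in electronic energy above the separated molecules at ωB97M-V/def2-TZVP//B3LYP-D3(BJ)/def2-SVP in the gas phase for the 2-furyl member, 19.3 kcal/mol, is higher than that for the acetoxy member, 18.0 kcal/mol. That leaves the trifluoromethyl member, where the calculation finds a barrier for the trifluoromethyl member of 21.3 kcal/mol in electronic energy above the separated molecules at ωB97M-V/def2-TZVP//B3LYP-D3(BJ)/def2-SVP in the gas phase. Overall the members span a range of 3.3 kcal/mol between the lowest and the highest value of the barrier in electronic energy above the separated molecules at ωB97M-V/def2-TZVP//B3LYP-D3(BJ)/def2-SVP in the gas phase in the series.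

Next, the two new bonds. For what is said on them, the bond orders are of Wiberg's kind, in the IAO basis, at B3LYP-D3(BJ)/def2-SVP. The transition state is early in all seven members. Look at methoxy: C7-C3 stands at 48% of its change in bond order at the transition state of the methoxy member, and C6-C4 stands at 24% of its change in bond order. At the transition state of the methoxy member, C7-C3 is further along than C6-C4. Then 2-furyl: C7-C3 stands at 46% of its change in bond order at the transition state of the 2-furyl member, and C6-C4 stands at 23% of its change in bond order. At the transition state of the 2-furyl member, C6-C4 is less advanced than C7-C3.

Now the distances themselves, sorted by what is joined to C6. With oxygen there, the optimised structures have C7-C3 at 2.06 Å at the transition state of the methoxy member and C7-C3 at 2.13 Å at the transition state of the acetoxy member. With a halogen, they have C7-C3 at 2.16 Å at the transition state of the bromo member and C7-C3 at 2.18 Å at the transition state of the fluoro member. With carbon, they show C7-C3 at 2.17 Å at the transition state of the methyl member, C7-C3 at 2.07 Å at the transition state of the 2-furyl member and C7-C3 at 2.18 Å at the transition state of the trifluoromethyl member.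

Does the C7-C3 distance at the transition state go along with the barrier here?

Among the seven members, in seven of the eight pairs that differ in both, the lower barrier in electronic energy above the separated molecules at ωB97M-V/def2-TZVP//B3LYP-D3(BJ)/def2-SVP in the gas phase goes with the shorter C7-C3 distance at the transition state, in the other one with the longer; in four further pairs the barrier differs though that distance does not.

Now C6-C4. In rising order of the length of C6-C4 at the transition state: the trifluoromethyl member, 2.31 Å, and the fluoro member, 2.32 Å, and the bromo member, 2.33 Å, about the same; the methyl member, 2.37 Å, and the acetoxy member, 2.39 Å, about the same; the methoxy member, 2.47 Å; the 2-furyl member, 2.51 Å.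

And does the C6-C4 distance go along with the barrier?

Among the seven members, in nine of the ten pairs that differ in both, the lower barrier in electronic energy above the separated molecules at ωB97M-V/def2-TZVP//B3LYP-D3(BJ)/def2-SVP in the gas phase goes with the longer C6-C4 distance at the transition state, in the other one with the shorter; in two further pairs the barrier differs though that distance does not.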